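Can you take me through what changes between the two structures of this step?

Gladly. Start with the drawing, `C/[N:1]=[C:9](C)/[CH:5]=[C:2](/C)[O:7][C:3](=O)C1CC1>>C[N:1](/[C:9](C)=[CH:5]\[C:2](C)=[O:7])[C:3](=O)C1CC1`, and with the groups at its reacting atoms. On the left, C3 is a carbonyl carbon that bears a cyclopropyl ring, and O7 links it to C2. N1 bears a methyl group, and C9 and C2, the carbons next to N1 and O7, each bear a methyl group too.

The step drawn here, read from left to right, is a 1,5-shift of an acyl group from oxygen to nitrogen.

The molecule on the left is an enol ester that also holds an imine, with O7 as the ester oxygen and N1 as the imine nitrogen. These two atoms stand at the ends of the chain N1, C9, C5, C2, O7. The molecule on the right is an isomer of it: an amide with N1 as its tertiary nitrogen, which also holds a ketone, with O7 as the ketone oxygen. Two bonds at C3 change. N1-C3 forms, and this is the new bond of the product side. O7-C3 breaks, and this bond is gone from the product side. Along the chain, N1-C9 drops to a single bond and C9-C5 rises to a double bond. C5-C2 drops to a single bond and C2-O7 rises to a double bond.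

Geometries, harmonic frequencies and energies are all computed at B3LYP-D3(BJ)/def2-SVP in the gas phase; both reaction energies are differences between the reactant and the product, each at its lowest located minimum, product side less reactant side; throughout this class one molecule becomes another. This step's reaction energy is -12.0 kcal/mol in electronic energy and -11.4 kcal/mol with zero-point energy: a correction of +0.6 kcal/mol. Every vibration keeps some energy even at absolute zero, its zero-point energy; no molecule is gained or lost here, so the correction reflects stiffer or softer vibrations, not more or fewer of them. Class aside, over 14,077 computed steps in which one molecule becomes another, none larger than 26 non-hydrogen atoms, 0.0 kcal/mol is the median correction, and from -0.9 kcal/mol to +1.8 kcal/mol lie four in five; so a step of no known class is estimated by its electronic reaction energy unchanged, with 1.8 kcal/mol as the margin. The 156 steps counted for this class have their median correction at +0.8 kcal/mol, and four in five of the corrections lie between +0.3 kcal/mol and +1.3 kcal/mol; this step's own correction lies inside that range. With the class known, add 0.8 kcal/mol to a further step's electronic reaction energy to get the one with zero-point energy, with a margin of 0.5 kcal/mol (how far that range reaches from its median); what the margin covers is the correction's spread, not the error of a reaction energy. On this step the coarser rule adds nothing: -12.0 kcal/mol against -11.4 kcal/mol computed, 0.6 kcal/mol apart, inside the coarser rule's margin of 1.8 kcal/mol. By the class's median, -12.0 kcal/mol plus 0.8 kcal/mol, the estimate for this step is -11.2 kcal/mol: a gap of 0.2 kcal/mol to the computed -11.4 kcal/mol, inside the class's margin of 0.5 kcal/mol; here the class's rule comes nearer.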